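Student: Can you walk me through how this azide and this alkene become one ring?

Tutor: Gladly. Let us begin with the ring of five atoms in which the bonds change, drawn here within the labelled reaction: `FC(F)(F)c1ccc([N:3]=[N+:1]=[N-:4])cc1.N#C/[CH:2]=[CH:9]\C#N>>N#C[C@@H:2]1[N:3](c2ccc(C(F)(F)F)cc2)[N:1]=[N:4][C@@H:9]1C#N`. Read the left side atom by atom. N3 carries the benzene ring with the trifluoromethyl group, N1 stands in the middle of the azide chain with a formal plus charge, and N4 at the end of that chain has a formal minus charge. On the alkene, C2 and C9 are joined by the double bond, and each of them holds one cyano group and one hydrogen. Now read the right side. N3 is joined to C2 and N4 is joined to C9, so a ring closes through N3, N1, N4, C9 and C2. Each ring atom now has two ring neighbours: N3 has N1 and C2, N1 has N3 and N4, N4 has N1 and C9, C9 has N4 and C2, and C2 has C9 and N3. Two bonds form, N3-C2 and N4-C9. C2-C9 drops to a single bond, and so does N3-N1. The aryl group stays on N3, and the cyano groups stay on C2 and C9.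

The step drawn here, read from left to right, is a 1,3-dipolar cycloaddition of an azide to an alkene.

Before any number, a word on how the numbers are meant. Here the level is B3LYP-D3(BJ)/def2-SVP in the gas phase, energies are told in electronic energy and a barrier is measured from the complex of the two partners, save where something else is named. The bond orders are of Wiberg's kind, in the IAO basis.

Keep your eye on N3-C2 and N4-C9: once 3% of the stretch of the path in which the bonds change lies behind, the electronic energy at B3LYP-D3(BJ)/def2-SVP in the gas phase has come to 8.5 kcal/mol above the complex of the two partners; N3-C2 measures 2.52 Å (bond order 0.06), N4-C9 measures 2.61 Å (0.05).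

Where does the transition state lie? The transition state lies at 53% of the stretch of the path in which the bonds change.

How high does the climb go? The calculation gives a barrier that comes to 21.8 kcal/mol in electronic energy above the complex of the two partners at B3LYP-D3(BJ)/def2-SVP in the gas phase. Beside it stands a barrier that comes to 24.5 kcal/mol in electronic energy above the complex of the two partners at ωB97M-V/def2-TZVP//B3LYP-D3(BJ)/def2-SVP in the gas phase.

Is that transition state early or late? At the transition state the two forming bonds stand, on average, at 43% of their change in bond order; under 40% counts as early and over 60% as late, so it is central; the per cent of the stretch measures something else, the place on the way. The path runs in one stage.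

Now come back to N3-C2 and N4-C9: once 99% of the stretch of the path in which the bonds change lies behind, the electronic energy at B3LYP-D3(BJ)/def2-SVP in the gas phase has come to 0.2 kcal/mol below the complex of the two partners; N3-C2 measures 1.57 Å (bond order 0.88), N4-C9 measures 1.55 Å (0.92). From the point at 99% of that stretch the energy has 7.4 kcal/mol yet to fall to the minimum at the product end of the path. The calculation finds a reaction energy that comes to -7.6 kcal/mol in electronic energy between the minima at the two ends of the path at B3LYP-D3(BJ)/def2-SVP in the gas phase.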